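`FC(F)[C:9]1=[CH:8][C:7](=[O:10])[C:1](=[O:4])[O:6]1>>FC(F)[C:9]([CH:8]=[C:7]=[O:10])=[O:6].[C-:1]#[O+:4]`

`Fc1c(F)c(F)c([C:9]2=[CH:8][C:7](=[O:10])[C:1](=[O:4])[O:6]2)c(F)c1F>>Fc1c(F)c(F)c([C:9]([CH:8]=[C:7]=[O:10])=[O:6])c(F)c1F.[C-:1]#[O+:4]`

One class holds both reactions shown: taken from left to right as drawn, either one is a loss of carbon monoxide from a furan-2,3-dione to an alpha-oxoketene.

The single change between the two structures is the group on C9: a difluoromethyl group in the difluoromethyl member, a pentafluorophenyl group in the pentafluorophenyl member. The left-hand side of each reaction holds one molecule, a five-membered ring of C9, C8, C7, C1 and O6. C1 and C7 are neighbouring carbonyl carbons bearing O4 and O10, O6 is the ring oxygen, and C8-C9 is the ring's double bond. The right-hand side holds two molecules: carbon monoxide, made up of C1 and O4, and an open chain running from O6 through C9 and C8 to C7 and O10.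

In both members O6-C1 and C1-C7 are gone on the right-hand side, and the ring is gone with them. No pair of atoms that is unbonded on the left-hand side is joined on the right-hand side. O6-C9 rises to a double bond, C7-C8 rises to a double bond, C8-C9 drops to a single bond, and C1-O4 is the triple bond of carbon monoxide.

The varied group is bound to C9 on both sides. On the left-hand side C9 is a ring carbon; on the right-hand side it is the carbonyl carbon of the chain. The group therefore sits on an atom of O6-C9 and C8-C9. O6 is next to C9, and C1 and C7 lie further off.

Structures are not part of the comparison: reactants and products are the gas-phase ones in both media; what is compared throughout is the electronic reaction energy at B3LYP-D3(BJ)/def2-SVP; lower means further towards the negative; at 1.0 kcal/mol or less apart, two reaction energies are too close to call; either member's reaction energy is a difference between the separate, relaxed molecules of the two sides: right-hand side less left-hand side.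

Taken in the gas phase, the reaction energy is 16.5 kcal/mol in the difluoromethyl member's case and 20.3 kcal/mol in the pentafluorophenyl member's; the difference comes to 3.8 kcal/mol, and the lower value belongs to the difluoromethyl member.

In a conductor-like polarizable continuum model of acetonitrile the reaction energy of the difluoromethyl member is 18.0 kcal/mol and that of the pentafluorophenyl member 21.9 kcal/mol: a difference of 3.9 kcal/mol, and the difluoromethyl member lies lower.

On paper, the pentafluorophenyl member's reaction forwards and the difluoromethyl member's backwards add up to an exchange, whose energy is the pentafluorophenyl member's reaction energy less the difluoromethyl member's.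

Between the gas phase and the conductor-like model of acetonitrile the shifts in reaction energy are +1.5 kcal/mol for the difluoromethyl member, +1.6 kcal/mol for the pentafluorophenyl member; with its sign, the difference is +3.8 kcal/mol before and +3.9 kcal/mol after the change, 0.1 kcal/mol apart.

In this class, where 341 pairs of 235 reactions are counted, this change of medium shifts a reaction energy by 1.7 kcal/mol and the difference within a pair by 0.4 kcal/mol, median sizes; in eight pairs out of ten the difference changes by at most 1.0 kcal/mol; 196 pairs can be ranked in the gas phase, and in the conductor-like model of acetonitrile the ranking is unchanged in 185, reversed in 1 and lost, as too close, in 10; this pair is part of that count.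

For a pair of the class that was not counted, take the difference as it stands in the gas phase and use that value in the conductor-like model of acetonitrile: eight pairs out of ten stay within 1.0 kcal/mol; the ranking is kept in 185 of 196 ranked pairs; single reaction energies are shifted at least twice as much, 1.7 kcal/mol against 0.4 kcal/mol in the median; what is measured is the change of medium, not the error of the continuum model.

Carried over unchanged, this pair's difference would be off by 0.1 kcal/mol, within the 1.0 kcal/mol allowed; in the gas phase as in the conductor-like model of acetonitrile, the lower reaction energy belongs to the difluoromethyl member.

How often such an estimate holds was counted on some computed cases of the class; for further cases it may hold less often.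

B3LYP-D3(BJ)/def2-SVP puts the gas-phase reaction energies too high: on the same geometries ωB97M-V/def2-TZVP gives +9.9 kcal/mol for the difluoromethyl member and +11.8 kcal/mol for the pentafluorophenyl member.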